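`CCC[C@H:9]1[CH2:7][C:1](=O)[O:2]1`

A propyl chain on C9, a carbonyl oxygen on C1, two hydrogens on C7: these are the groups at the reacting atoms of `CCC[C@H:9]1[CH2:7][C:1](=O)[O:2]1>>CCC[CH:9]=[O:2].O=[C:1]=[CH2:7]`. As drawn, from left to right, this step is a [2+2] cycloreversion of a beta-lactone to a ketene and a carbonyl compound.

The lactone is a four-membered ring of three carbons and one oxygen. Going round it: C1, the carbonyl carbon, is bonded to C7 and to the ring oxygen O2; O2 is bonded on to C9; C9 is bonded back to C7. O2-C1 is the single bond of the ester group, and it lies inside the ring. C9 carries four different things: the propyl chain, one hydrogen, O2 and C7. That makes it the one stereocentre in the drawing, and its configuration is drawn explicitly. C7 is a methylene group between C1 and C9. The drawing has one molecule on the left and two on the right.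

All four bonds that change are ring bonds. Two of them break, and they lie opposite each other in the ring: C7-C9 and O2-C1. The other two stay and gain order. C7-C1 rises to a double bond, so C1 now bears two double bonds, one to C7 and one to its own oxygen, and the methylene group ends up at the terminus of the ketene `[CH2:7]=[C:1]=O`. C9-O2 rises to a double bond, so C9 bears the propyl chain, its hydrogen and a new carbonyl oxygen in the aldehyde `CCC[CH:9]=[O:2]`, and the stereocentre is gone. The propyl chain and the hydrogens on C7 and C9 take no part in the bond changes.

Both barriers count from the reactant at its lowest located minimum, at B3LYP-D3(BJ)/def2-SVP, with geometries and harmonic frequencies of that level, as an ideal gas at 298.15 K and 1 atm; in this class one molecule passes through the saddle point. A Gibbs free energy of activation adds to the electronic barrier the changes in zero-point energy, thermal enthalpy and, times minus the temperature, entropy. A correction of -3.7 kcal/mol leads from 54.1 kcal/mol in electronic energy to 50.4 kcal/mol in free energy. The entropy term alone comes to -0.8 kcal/mol: a single molecule keeps its translation and nearly all its rotation on the way to the saddle point. 166 reactions of the class are counted: their median correction is -3.4 kcal/mol, and four of five run from -4.2 kcal/mol to -2.7 kcal/mol; here it lies inside that range. What to try on a further reaction of the class: take off 3.4 kcal/mol, allow a margin of 0.8 kcal/mol; at least four cases in five stayed inside that. For this reaction the median correction gives 50.7 kcal/mol, the computed barrier 50.4 kcal/mol: a gap of 0.3 kcal/mol, inside the margin.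

How often such an estimate holds was counted on some computed cases of the class; for further cases it may hold less often.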